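Question: which bonds have to be made and broken in `C[C:3](C)=[CH:7][CH2:6][O:1][S@:4](=O)c1cccc(F)c1>>C[C:3](C)([CH:7]=[CH2:6])[S:4](=O)(c1cccc(F)c1)=[O:1]`, and what stands at the reacting atoms on each side?

C3-S4 has to be made and C6-O1 has to be broken.

The step drawn here, read from left to right, is a [2,3] rearrangement of an allyl sulfinate to an allyl sulfone.

On the left, S4 has three neighbours: a doubly bonded oxygen, a phenyl ring with fluorine meta to the sulfur, and the singly bonded oxygen O1. The drawing gives S4 a defined configuration. O1 links S4 to the methylene carbon C6. C6 is joined to C7, which bears one hydrogen, and C7 is doubly bonded to C3. C3 bears two methyl groups, which gives it three carbon neighbours in the reactant.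

On the right, S4 has four neighbours: the oxygen O1, the second oxygen, the fluorinated ring and C3. Both oxygens are drawn doubly bonded to S4, and the drawing gives this sulfur no configuration. C3 now has four neighbours, namely S4, C7 and the two methyl groups. C6 has become the terminal methylene carbon of a vinyl group on C3, with C7 as its one carbon neighbour.

Three further bonds change in the drawing. C7-C6 rises to a double bond, C3-C7 drops to a single bond, and O1-S4 rises to a double bond. At the transition state the reacting atoms S4, O1, C6, C7 and C3 form a ring of five atoms.

The comparison is of electronic energies in the gas phase; both levels are run on one set of geometries, from B3LYP-D3(BJ)/def2-SVP; by reaction energy is meant the difference between the reactant and the product, each at its lowest located minimum.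

The reaction energy of this step is -6.0 kcal/mol at M06-2X/def2-TZVP, -8.2 kcal/mol at ωB97M-V/def2-TZVP: a shift of -2.2 kcal/mol.

In this class, with 98 steps counted, the shift has its median at -2.1 kcal/mol; -2.4 kcal/mol to -1.8 kcal/mol holds eight of ten; among those counted, this step lies inside that span.

On a further step of the class, the class's rule gives that step's reaction energy at ωB97M-V/def2-TZVP as the one at M06-2X/def2-TZVP less 2.1 kcal/mol; 0.3 kcal/mol is the margin (how far that span reaches from its median); such a margin covers the move from one level to the other and says nothing of the error left at the second.

This step by the rule: -6.0 kcal/mol less 2.1 kcal/mol comes to -8.1 kcal/mol; the value computed at ωB97M-V/def2-TZVP is -8.2 kcal/mol; the difference, 0.1 kcal/mol, is inside the margin; without the median shift the two values lie 2.2 kcal/mol apart.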